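Bonds to make and break in `Clc1ccc([C:5]([CH:8]=[C:10]=[O:2])=[O:3])cc1.C[C:9](C(F)(F)F)=[O:4]>>C[C@@:9]1(C(F)(F)F)[O:3][C:5](c2ccc(Cl)cc2)=[CH:8][C:10](=[O:2])[O:4]1`: O3-C9 and C10-O4 form, and no bond breaks outright. What gets broken is double-bond character: O3-C5, C8-C10 and C9-O4 each drop to a single bond, and C5-C8 rises to a double bond.

Read the left side atom by atom. The ketene carries an aryl ketone on C8: C5 holds the para-chlorophenyl group and the double bond to O3, C8 holds one hydrogen, and C10 is the ketene carbon, double-bonded to both C8 and O2. In the other partner, C9 holds a methyl group and a trifluoromethyl group, and its double bond goes to O4.

Now the right side. O3 ends on C9, and O4 ends on C10. So the ketene brings a four-atom chain, O3, C5, C8 and C10, the ketone brings a two-atom unit, C9 and O4, and joining the ends gives a six-membered ring. The ring runs O3, C5, C8, C10, O4, C9 and back to O3. C9 now carries two ring oxygens, the methyl group and the trifluoromethyl group, so it is a stereocentre, and the product is drawn as one enantiomer. C5 keeps its aryl group, and O2 ends as the carbonyl oxygen on C10.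

Bookkeeping for the drawing: three double bonds lose that status, one new double bond appears in the ring, and two new single bonds join the partners. No hydrogen moves: C8 has one on both sides. No atom leaves either, and every atom of both partners stays in the product. One saddle point links the complex of the partners to this ring.

Each number in a solvent rests on single points at the gas-phase geometries, in electronic energy at B3LYP-D3(BJ)/def2-SVP, and is set against the gas phase; the barrier is counted from the complex of the two partners; up to 0.5 kcal/mol counts as about the same. For this step the calculation finds a barrier of 8.4 kcal/mol in the gas phase. In the conductor-like model acetonitrile raises the barrier by 0.6 kcal/mol and toluene raises it by 0.3 kcal/mol: the second counts as about the same as in the gas phase. In SMD acetonitrile raises the barrier by 0.2 kcal/mol and toluene raises it by 0.1 kcal/mol: both count as about the same as in the gas phase. For each solvent the two continuum models, the conductor-like one and SMD, give barriers within 0.5 kcal/mol of each other. Charges are IAO charges. The labelled atoms are, as drawn, the ketone oxygen O3 and its carbon C5, the ketene atoms C8, C10 and O2, and the carbonyl carbon C9 with its oxygen O4; O3-C9 and C10-O4 form, C5-C8 rises to a double bond, O3-C5, C8-C10 and C9-O4 drop to a single bond, and O2-C10 is drawn double on both sides. At the transition state the labelled atoms bear about as much charge, signs aside, as at the reactant end of the path. Of every 100 steps computed alike whose labelled atoms bear about as much charge, signs aside, at the transition state, acetonitrile in the conductor-like model lowers the barrier in 47, leaves it about the same in 35 and raises it in 18: this step is one of the 18 with the higher barrier; in SMD acetonitrile leaves this step's barrier about the same.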